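Let me look at what is drawn. The diazo ester is `COC(=O)[CH:6]=[N+:7]=[N-:3]`. C6 carries one hydrogen and the ester group. It is bonded to N7, and N7 is bonded to the terminal N3, which carries no group at all. The alkyne is `CC(=O)OCC[C:8]#[CH:9]`. C9 is the terminal carbon with its hydrogen. C8 carries the chain with the acetate at its end. Each partner has two ends that can bond: C6 and N3 on one side, C8 and C9 on the other, so I can join them in two ways.

The first way is the substituted carbon at nitrogen path: `COC(=O)[CH:6]=[N+:7]=[N-:3].CC(=O)OCC[C:8]#[CH:9]>>COC(=O)[C@@H:6]1[N:7]=[N:3][C:8](CCOC(C)=O)=[CH:9]1`. Here C6-C9 forms and N3-C8 forms. The atom with the chain ends up bonded to N3. The second way is the substituted carbon at carbon path: `COC(=O)[CH:6]=[N+:7]=[N-:3].CC(=O)OCC[C:8]#[CH:9]>>COC(=O)[C@H:6]1[N:7]=[N:3][CH:9]=[C:8]1CCOC(C)=O`. Here C6-C8 forms and N3-C9 forms. The atom with the chain now ends up bonded to C6, the atom with the ester group. Two bonds form on each path, and each product holds a ring of five atoms. The fork comes down to one question: which alkyne carbon meets C6?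

A forecaster reasoned from the structures alone. The forecaster reasoned that C6 would carry the largest coefficient of the occupied frontier orbital of the dipole. It reasoned that N3 would be the weaker partner. The forecaster thought that the alkyl chain would push electron density toward C8. It assumed that this push would leave the empty acceptor orbital of the alkyne larger on C9, which is probably mistaken, as an alkyl donor usually leaves that orbital slightly larger on the substituted carbon, here C8. From its assumption, the forecaster argued that C6 with C9 and N3 with C8 would be the best-matched pairing. In the other pairing, the chain on C8 would come up against the ester group on C6. The bare N3 should accept C8 with no such trouble. The forecaster expected that the substituted carbon at nitrogen path would have the lower barrier. It reasoned that the alkyl chain would be a weak perturbation, and it guessed a definite size for the gap.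

Unless the sentence names something else, read every energy as electronic energy at ωB97M-V/def2-TZVP on geometries from B3LYP-D3(BJ)/def2-SVP in the gas phase and every barrier as measured from the separated molecules. On the two barriers, the blind forecast that the substituted carbon at nitrogen path would have the lower barrier holds: the barrier in electronic energy above the separated molecules at ωB97M-V/def2-TZVP//B3LYP-D3(BJ)/def2-SVP in the gas phase on the substituted carbon at carbon path, 19.4 kcal/mol, is higher than that on the substituted carbon at nitrogen path, 18.2 kcal/mol. For the size of the gap, the blind forecast of 2.0 kcal/mol for the gap by which the substituted carbon at nitrogen path would lie below the other, both barriers taken in electronic energy above the separated molecules at ωB97M-V/def2-TZVP//B3LYP-D3(BJ)/def2-SVP in the gas phase, came out 0.8 kcal/mol too large, which counts as a hit.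

I commit to the gap as computed. The barrier in electronic energy above the separated molecules at ωB97M-V/def2-TZVP//B3LYP-D3(BJ)/def2-SVP in the gas phase of the substituted carbon at nitrogen path lies 1.2 kcal/mol below that of the substituted carbon at carbon path. The substituted carbon at nitrogen path is favoured over the substituted carbon at carbon path, of the paths computed.

Now I take each path to its transition state. On both, the reacting atoms form a ring of five atoms. On both, the carbonyl group on C6 is s-trans, its oxygen on the side of its bond to C6 away from the double bond C6-N7.

I start with the substituted carbon at nitrogen path and its two forming bonds. The optimised structure has 2.20 Å for C6-C9 and 2.29 Å for N3-C8 at the transition state of the substituted carbon at nitrogen path. Then I turn to the substituted carbon at carbon path, with C6-C8 and N3-C9 as its forming bonds. Its saddle point shows 2.24 Å for C6-C8 and 2.20 Å for N3-C9 at the transition state of the substituted carbon at carbon path.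

Those are distances. How far have the bonds come? By bond order is meant the Wiberg bond order in the IAO basis, at B3LYP-D3(BJ)/def2-SVP. Taking the forming bonds as a pair, the mean share of their change in bond order that the two forming bonds have made at the transition state of the substituted carbon at carbon path, 30%, and that at the transition state of the substituted carbon at nitrogen path, 28%, are about the same. Do the two bonds keep pace within each path? The synchronicity at the transition state of the substituted carbon at nitrogen path, 0.88, is smaller than that at the transition state of the substituted carbon at carbon path, 0.96. Where do the saddle points stand along the paths? The transition state is early in both paths.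

And the products at the other end of each path? The reaction energy in electronic energy between the separate, relaxed molecules of the two sides at ωB97M-V/def2-TZVP//B3LYP-D3(BJ)/def2-SVP in the gas phase on the substituted carbon at carbon path, -49.5 kcal/mol, and that on the substituted carbon at nitrogen path, -49.9 kcal/mol, are about the same.

One check remains: the gap on the method that made the geometries. The barrier in electronic energy above the separated molecules at B3LYP-D3(BJ)/def2-SVP in the gas phase on the substituted carbon at nitrogen path, 11.6 kcal/mol, is lower than that on the substituted carbon at carbon path, 13.6 kcal/mol.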